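Student: In `C[C:4](CO[CH:9]=[O:1])([C:5]#N)[CH3:8]>>C[C:4](CO[CH:9]([OH:1])[C:5]#N)=[CH2:8]`, where along the path does the transition state lie, and do the four bonds change all at once?

Tutor: Let us begin with what the drawing of `C[C:4]([CH3:8])([C:5]#N)CO[CH:9]=[O:1]` shows. C4 is a quaternary carbon. It carries the cyano group through C5, two methyl groups, one of which is C8 with the hydrogen H8, and a methylene group that leads through an oxygen to the formyl carbon C9. C9 bears the carbonyl oxygen O1. In the product `[CH2:8]=[C:4](C)CO[CH:9]([OH:1])[C:5]#N` the cyano group stands on C9, and O1 has become a hydroxyl oxygen. To get there, C9-C5 forms and O1-H8 forms, while C4-C5 breaks and C8-H8 breaks. C4-C8 rises to a double bond, and C9-O1 drops to a single bond. The reacting atoms C5, C4, C8, H8, O1 and C9 make a ring of six atoms at the transition state.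

What would one expect from the structures alone? The forecaster reasoned that cutting a carbon-carbon bond at a quaternary centre and moving a whole cyano group should be costly. It reasoned that the alkene and the cyanohydrin would repay only some of that cost, so it expected a high barrier. The forecaster pictured the departing cyano group as a detached unit able to carry negative charge. It therefore expected C4-C5 to change before C9-C5. The forecaster thought the cleavage and the hydrogen shift would come first, and that the new carbon-carbon bond would close afterwards. It concluded that the path would run in two stages, with a transition state that should be central in overall progress.

Now we walk the computed path. Two conventions are needed: what follows is electronic energy at B3LYP-D3(BJ)/def2-SVP in the gas phase wherever nothing else is named, with each barrier counted from the minimum at the reactant end of the path, and the bond orders are of Wiberg's kind, in the IAO basis.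

Look at the four changing bonds near the start of the stretch, and note where the cyano carbon stands between its two partners: at 5% of the stretch of the path in which the bonds change the electronic energy at B3LYP-D3(BJ)/def2-SVP in the gas phase is 38.6 kcal/mol above the minimum at the reactant end of the path, with C9-C5 at 2.18 Å (bond order 0.11), O1-H8 at 1.93 Å (0.03), C4-C5 at 1.56 Å (0.95), C8-H8 at 1.09 Å (0.92).

The next thing to watch is the top of the profile, again with all four bonds side by side. There, at 64% of that stretch the energy is 85.1 kcal/mol, with C9-C5 at 1.66 Å (bond order 0.73), O1-H8 at 1.51 Å (0.23), C4-C5 at 2.09 Å (0.32), C8-H8 at 1.20 Å (0.66). As to its place, the transition state comes at 64% of the stretch of the path in which the bonds change. On the question of position, the blind forecast that the transition state would be central holds: judged by how far the bond changes have come, the transition state is central.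

How high is the climb? The path's own answer is an 85.1 kcal/mol barrier in electronic energy above the minimum at the reactant end of the path at B3LYP-D3(BJ)/def2-SVP in the gas phase. A single-point energy on the same geometries yields a 91.8 kcal/mol barrier in electronic energy above the minimum at the reactant end of the path at ωB97M-V/def2-TZVP//B3LYP-D3(BJ)/def2-SVP in the gas phase. The blind forecast of 50.0 kcal/mol for the barrier in electronic energy above the minimum at the reactant end of the path at B3LYP-D3(BJ)/def2-SVP in the gas phase came out 35.1 kcal/mol too low.

Now your second question, the sequence of the bonds. Set the carbon-carbon pair against the pair that moves the hydrogen. In the calculation, along the path C9-C5 changes before O1-H8, and along the path C8-H8 lags behind C4-C5. The halfway marks locate this: C9-C5 is half changed at 45% of the stretch of the path in which the bonds change, and C4-C5 is half changed at 50% of that stretch. For the hydrogen, C8-H8 is half changed at 71% of that stretch, and O1-H8 is half changed at 72% of that stretch. So the forecast that the hydrogen shift would come before the new carbon-carbon bond closed does not hold.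

Within the carbon-carbon pair itself, the blind forecast that C4-C5 would change before C9-C5 along the path stays open: the calculation does not settle it.

Regarding the shape of the profile, the forecast that the path would run in two stages does not hold: the path has a single stage.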